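Which groups sit on or next to the atoms that react? The drawing holds the answer: `C[C:2](=[CH2:4])[C:1](c1ccccc1)=[N+:7]=[N-:5]>>C[C:2]1=[C:1](c2ccccc2)[N:7]=[N:5][CH2:4]1`. C1 carries a phenyl group and is doubly bonded to N7, the inner nitrogen of the diazo unit; N5 is the outer nitrogen. C2, the neighbour of C1, carries a methyl group. C2 is doubly bonded to C4, a methylene end with two hydrogens and no other group.

The step drawn here, read from left to right, is a 1,5-electrocyclisation of a vinyldiazo compound to a 3H-pyrazole.

What is each molecule? The reactant, `[CH2:4]=[C:2](C)[C:1](=[N+:7]=[N-:5])c1ccccc1`, is an open chain of five heavy atoms in the order C4, C2, C1, N7, N5, and its phenyl and methyl groups hang from the two inner carbons. It has a formal positive charge on N7 and a formal negative charge on N5. The product, `C[C:2]1=[C:1](c2ccccc2)[N:7]=[N:5][CH2:4]1`, is a neutral ring of five atoms, with the phenyl group still on C1 and the methyl group still on C2. C4 keeps its two hydrogens and now stands in the ring between C2 and N5.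

Which bond forms, and which bonds break? C4-N5 forms and joins the two ends of the chain. It is the one new bond, and no bond breaks outright: every link of the chain stays in the ring.

What happens to the links in between? C4-C2 drops to a single bond. C2-C1 rises to a double bond. The carbon-nitrogen bond of the chain is drawn double in the reactant and single in the product. N7-N5 is drawn double on both sides. Both formal charges are gone from the drawing of the product.

What stands around the new bond? On the carbon side, C4 bears hydrogens alone, and its neighbour C2 bears the methyl group. On the nitrogen side, N5 bears no group, and neither does its neighbour N7. The phenyl group stands on C1, next to N7, and C1 is bonded to both C2 and N7.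

At B3LYP-D3(BJ)/def2-SVP in the gas phase: electronic energies, counted from the minimum at the reactant end of the path; a bond's progress is the share made of its change in Wiberg bond order between the path's two ends. The step has a barrier of 22.6 kcal/mol and a reaction energy of -11.9 kcal/mol. The saddle point in numbers: C4-N5 2.21 Å (bond order 0.42). The 81 steps of its class, computed alike, have a median of 41% for how far the forming bond has come at the saddle point, and eight of ten lie between 38% and 43%; here it is 38%: this step lies at the lower edge of that span, within a point of its end. Up to a reaction energy of -4.2 kcal/mol, their median, these steps make up the half with the lower reaction energies, with saddle points at a median of 39%; the other half at 42%: in this class the bonds have come less far at the saddle points of the steps with the lower reaction energies; this step is of the half with the lower reaction energies. Beside two other classes computed alike, from the most downhill on, each with its median reaction energy and the median of how far the bonds have come at its saddle points: a 1,3-dipolar cycloaddition of a nitrile imine to an alkyne, 163 steps: -107.9 kcal/mol, 15%; an uncatalysed four-centre hydrosilylation of an imine, 48 steps: -28.6 kcal/mol, 46%; this step's class, 81 steps: -4.2 kcal/mol, 41%. In this step's class the bonds have come within 3 points of the class's median in eight of ten or more of the steps: so much to allow for on a next step of the class; less far the lower that next step's reaction energy. At the more reliable ωB97M-V/def2-TZVP the median reaction energy for this step's class would be about -11 kcal/mol in place of -4.2 kcal/mol.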